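Notes to self on what "the barrier" means for one cycloaddition. Start from the drawings. The ring partner is `o1[cH:7][cH:9][cH:5][cH:3]1`, a five-membered ring in which C7 and C3 both sit next to the ring oxygen. The alkene partner is `CO/[CH:4]=[CH:1]/C#N`: C4 carries the methoxy group and C1 carries the cyano group. C7-C4 forms and C3-C1 forms, giving `CO[C@@H:4]1[C@@H:1](C#N)[C@@H:3]2[CH:5]=[CH:9][C@H:7]1O2`, where the former ring oxygen bridges C7 and C3. At the saddle point the reacting atoms make a ring of six, and the path is the exo one.

Before any number, the blind view. The forecaster reasoned that the ring partner gives up its cyclic stabilisation on addition, so that the climb would be taller than with an open-chain diene. It thought the cyano group would activate the alkene, while the methoxy group would partly cancel that. The forecaster expected the same loss in the ring partner to leave the product only mildly below the reactants.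

Convention for what comes next: unless something else is named, an energy here is an electronic energy at ωB97M-V/def2-TZVP on geometries from B3LYP-D3(BJ)/def2-SVP in the gas phase, and a barrier is counted from the separated molecules. The saddle point then has a barrier of 28.2 kcal/mol in electronic energy above the separated molecules at ωB97M-V/def2-TZVP//B3LYP-D3(BJ)/def2-SVP in the gas phase. The blind forecast of 23.0 kcal/mol for the barrier in electronic energy above the separated molecules at ωB97M-V/def2-TZVP//B3LYP-D3(BJ)/def2-SVP in the gas phase lies 5.2 kcal/mol under the calculated value. For the energy of the whole step, the blind forecast of -8.0 kcal/mol for the reaction energy in electronic energy between the separate, relaxed molecules of the two sides at ωB97M-V/def2-TZVP//B3LYP-D3(BJ)/def2-SVP in the gas phase lies 0.6 kcal/mol under the calculated value and counts as a hit.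

Now the kinds of energy, one at a time. With vibrations at their zero point included, the calculation gives a barrier of 29.2 kcal/mol in electronic energy with zero-point energy above the separated molecules at ωB97M-V/def2-TZVP//B3LYP-D3(BJ)/def2-SVP in the gas phase. As for enthalpy, going from electronic energy to enthalpy at B3LYP-D3(BJ)/def2-SVP in the gas phase moves the barrier, counted from the separated molecules, by 0.3 kcal/mol, which counts as about the same. The free energy of activation is the free-energy difference between the saddle point and the chosen starting state, thermal and entropic terms included. Here going from electronic energy to free energy (harmonic, 1 atm) at B3LYP-D3(BJ)/def2-SVP in the gas phase raises the barrier, counted from the separated molecules, by 13.7 kcal/mol. With the other handling of low modes and the other standard state, I get a barrier of 40.2 kcal/mol in free energy (low modes after Grimme, 1 M) above the separated molecules at ωB97M-V/def2-TZVP//B3LYP-D3(BJ)/def2-SVP in the gas phase.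

Same geometries, other levels: with the saddle point and the minima on both sides kept as optimised at B3LYP-D3(BJ)/def2-SVP, the barrier in electronic energy above the separated molecules in the gas phase comes to 25.7 kcal/mol at B3LYP-D3(BJ)/def2-SVP, 32.7 kcal/mol at B3LYP/6-31G(d), 24.5 kcal/mol at M06-2X/6-31G(d), 24.2 kcal/mol at PBE0-D3(BJ)/def2-TZVP and 28.2 kcal/mol at ωB97M-V/def2-TZVP. Against the geometry's own level, going from B3LYP-D3(BJ)/def2-SVP to B3LYP/6-31G(d)//B3LYP-D3(BJ)/def2-SVP, in electronic energy in the gas phase, raises the barrier, counted from the separated molecules, by 6.9 kcal/mol. Solvent last: going from the gas phase to the SMD (solvation model based on density) continuum model of acetonitrile at B3LYP-D3(BJ)/def2-SVP, in electronic energy, moves the barrier, counted from the separated molecules, by 0.5 kcal/mol, which counts as about the same, and going from the gas phase to the SMD (solvation model based on density) continuum model of toluene at B3LYP-D3(BJ)/def2-SVP, in electronic energy, moves the barrier, counted from the separated molecules, by 0.0 kcal/mol, which counts as about the same.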